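For the step `CCC[C@@:1]1([N:9](C)C)[N:5]=[N:7]1>>CCC[C:1][N:9](C)C.[N:5]#[N:7]`, which bonds change, and how high is its barrier?

The reactant `CCC[C:1]1([N:9](C)C)[N:5]=[N:7]1` is a three-membered ring of C1, N5 and N7, and the reacting carbon C1 carries two substituents outside that ring. One is a straight propyl chain, joined to C1 through its methylene end. The other is a dimethylamino group, joined through N9, and its two methyl groups stand on that nitrogen and carry no labels. C1 bears no hydrogen: its four bonds go to N5, N7, N9 and the chain. N5 and N7 carry no substituent at all; each has one bond to C1 and a double bond to its ring partner. No atom of the reactant is drawn with a formal charge.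

As drawn, from left to right, this step is a loss of dinitrogen from a diazirine to a carbene.

Two bonds break in this step: C1-N5 and C1-N7. Both belong to the ring and both end at C1, so N5 and N7 leave as one molecule, `[N:5]#[N:7]`, in which N5-N7 rises to a triple bond. What remains is `CCC[C:1][N:9](C)C`: the ring is gone, and C1 is a carbon with two bonds, one to the chain and one to N9, with no charge drawn on it. C1-N9 is drawn as a single bond on both sides of the arrow. No hydrogen moves, and the chain and the methyl groups on N9 keep their bonds as drawn.

Geometries from B3LYP-D3(BJ)/def2-SVP; on them electronic energies in the gas phase, barriers from the reactant at its lowest located minimum. This step's barrier is 17.1 kcal/mol at B3LYP-D3(BJ)/def2-SVP and 19.7 kcal/mol at ωB97M-V/def2-TZVP: it moves by +2.6 kcal/mol. That move has a median of +1.5 kcal/mol in its class (53 steps computed alike) and runs from -0.2 kcal/mol to +2.6 kcal/mol in eight of ten: this step lies at the upper edge of that span. In eight of ten or more of these steps the class's median, added to the barrier at B3LYP-D3(BJ)/def2-SVP, gave the barrier at ωB97M-V/def2-TZVP to within 1.7 kcal/mol: on a next step of the class computed alike allow for that much. This step's own sum, 18.6 kcal/mol, misses its barrier at ωB97M-V/def2-TZVP by 1.1 kcal/mol: within the allowance; with nothing added the two barriers lie 2.6 kcal/mol apart; this step is itself among the 53 steps counted.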